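Here are the bonds to make and break, by the atom labels of this drawing: `CC(C)(Cl)[CH:3]=[O+:1][BH3-:5]>>CC(C)(Cl)[CH2:3][O:1][BH2:5]`. As drawn, from left to right, this step is a hydride shift from boron to carbon in the Lewis adduct of a borane and a carbonyl compound. H5-C3 has to be made and B5-H5 has to be broken, with H5 passing from B5 to C3. C3-O1 drops to a single bond. In the reactant, B5 holds three hydrogens, H5 among them, plus its bond to O1, and it carries the formal negative charge. O1 carries the formal positive charge and is double-bonded to C3, the aldehyde carbon. C3 has one hydrogen of its own and a neighbouring carbon bearing a chlorine and two methyl groups. The product is neutral: C3 has two hydrogens, its own and the former H5, and B5 has two hydrogens beside O1. One level serves throughout, B3LYP-D3(BJ)/def2-SVP, and the energies are electronic; every barrier is taken from the reactant at its lowest located minimum; nothing was optimised in a solvent model: the gas-phase geometries are kept, and the energy in such a model is computed on them as they are. From the gas phase to a conductor-like polarizable continuum model of acetonitrile this step's barrier goes from 14.4 kcal/mol to 18.0 kcal/mol; that makes a shift of +3.6 kcal/mol. Across the 257 steps counted in this class, the barrier shifts by a median of +2.8 kcal/mol, in eight of ten steps by +2.0 kcal/mol to +3.4 kcal/mol; this step, itself counted, lies above that span. When a further step of the class is taken up, add 2.8 kcal/mol to the value in the gas phase, and the result estimates that step's barrier in the conductor-like model of acetonitrile; the margin on that is 0.8 kcal/mol, the span's greatest distance from the median; what the margin covers is the shift's spread among the counted steps, not a model's error. This step's barrier by the rule is 14.4 kcal/mol plus 2.8 kcal/mol, which is 17.2 kcal/mol; the calculation in the conductor-like model of acetonitrile gives 18.0 kcal/mol; the gap, 0.8 kcal/mol, lies inside the margin; had nothing been added, 3.6 kcal/mol would lie between the two; the margin goes by the span's longer side, so a step past the end that lies nearer the median may still be inside it.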